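What is the barrier of the step `c1ccc(-[c:4]2nc[cH:7][n:1][n:3]2)cc1.Cl[C:6]#[CH:2]>>Cl[c:6]1[c:4](-c2ccccc2)nc[cH:7][cH:2]1.[N:1]#[N:3]`, and what does it say for a next step computed alike? The bonds C4-C6 and C7-C2 have to be made, and the bonds C4-N3 and N1-C7 have to be broken. As drawn, from left to right, this step is a Diels-Alder reaction of a triazine or pyridazine with an alkyne in which dinitrogen leaves in the same kinetic step. From the saddle point the path followed at this level leads down to the aromatic ring and dinitrogen and passes the bicyclic adduct's geometry without stopping at a minimum. The molecule `c1ccc(-[c:4]2nc[cH:7][n:1][n:3]2)cc1` is a triazine: a six-membered ring of three nitrogen atoms and three carbon atoms, with a phenyl group on C4. C4 stands between N3 and the third ring nitrogen, and C7, which bears one hydrogen, stands between N1 and an unlabelled ring carbon. N1 and N3 are neighbours in the ring and bear no substituent. The molecule `Cl[C:6]#[CH:2]` is chloroacetylene, with C6 and C2 joined by the triple bond; C6 bears the chlorine atom and C2 one hydrogen. C4 and C7 lie across the ring from each other, and the two ends of the triple bond bridge them. The neighbouring pair N1 and N3 goes off as dinitrogen, `N#N`. New in `Cl[c:6]1[cH:2][cH:7]cn[c:4]1-c1ccccc1` is a six-membered pyridine ring holding C4, C6, C2 and C7: its one nitrogen is bonded to C4, C6 now bears the chlorine atom next to C4 with its phenyl group, and C2 and C7, each with its hydrogen, are neighbours. On geometries from B3LYP-D3(BJ)/def2-SVP throughout: electronic energies in the gas phase, with barriers from the separated molecules. The barrier of this step: 25.4 kcal/mol at M06-2X/def2-TZVP; 24.9 kcal/mol at ωB97M-V/def2-TZVP; the move, -0.5 kcal/mol. The moves of 296 steps computed alike in its class have the median -0.5 kcal/mol; eight of ten are found in the span from -1.0 kcal/mol to -0.1 kcal/mol: this step lies inside that span. A small median move, -0.5 kcal/mol: the allowance is what to mind; for a next step computed alike, put the ωB97M-V/def2-TZVP barrier at the M06-2X/def2-TZVP barrier plus the class's median, allowance 0.5 kcal/mol: in eight of ten cases or more a counted step stayed within the allowance. This step's own barriers, 25.4 kcal/mol at M06-2X/def2-TZVP and 24.9 kcal/mol at ωB97M-V/def2-TZVP, differ by 0.5 kcal/mol; the class's median added gives a sum of 24.9 kcal/mol, 0.0 kcal/mol away: within the allowance. This step is one of the 296 steps counted.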